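In `COC(=O)C[C@H:4](C(C)C)[C:7](=O)[CH:8]=[N+:2]=[N-:5]>>COC(=O)C[C@H:4](C(C)C)[CH:8]=[C:7]=O.[N:2]#[N:5]`, the bond to be made is C4-C8, and the bonds to be broken are C4-C7 and C8-N2. The step drawn here, read from left to right, is a Wolff rearrangement.

What is the starting molecule? It is `COC(=O)C[C@@H:4]([C:7](=O)[CH:8]=[N+:2]=[N-:5])C(C)C`, a diazo ketone that also carries a methyl ester. Its chain runs from the ester carbonyl through a methylene group to C4, a stereocentre that bears one hydrogen, an isopropyl group and C7. C7 is a ketone carbon: it holds a double bond to oxygen and single bonds to C4 and C8. C8 bears one hydrogen and the diazo group, drawn with C8 double-bonded to N2 and N2 double-bonded to N5, a positive charge on N2 and a negative charge on N5.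

What happens at the reacting atoms? C4 leaves C7 and takes up C8 as its new neighbour, carrying its hydrogen, its isopropyl group and its methylene arm along. C8-N2 breaks, and N2 and N5 depart as one molecule. Two further bonds change order in the same step: C7-C8 rises to a double bond, and N2-N5 rises to a triple bond. The oxygen stays on C7, and the ester group takes part in none of these changes.

What comes out? The products are `COC(=O)C[C@@H:4]([CH:8]=[C:7]=O)C(C)C` and dinitrogen, `N#N`. New in the organic product is a ketene unit: C8 now bears C4 and one hydrogen and is double-bonded to C7, which bears only C8 and its oxygen. The two formal charges of the diazo group are gone.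

The geometries come from B3LYP-D3(BJ)/def2-SVP; the barriers, electronic energies in the gas phase, count from the reactant at its lowest located minimum. From B3LYP-D3(BJ)/def2-SVP to B3LYP-D3(BJ)/def2-TZVP this step's barrier goes from 42.4 kcal/mol to 36.8 kcal/mol: by -5.6 kcal/mol. Eight of ten of the 101 steps of its class computed alike show a move between -6.2 kcal/mol and -4.9 kcal/mol, with a median of -5.7 kcal/mol: this step lies inside that span. A next step of this class computed alike: its barrier at B3LYP-D3(BJ)/def2-SVP plus the class's median, give or take 0.8 kcal/mol, is what to expect at B3LYP-D3(BJ)/def2-TZVP: it held in eight of ten or more of these steps. This step's own sum, 36.7 kcal/mol, misses its barrier at B3LYP-D3(BJ)/def2-TZVP by 0.1 kcal/mol: within the allowance; without the median added the miss is 5.6 kcal/mol; this step is one of the 101 steps counted.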